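I start with what is drawn. In `COC(=O)[C:2](C)=[N+:9]=[N-:6]` the carbon C2 carries a methyl group and an ester group, and it is joined to N9, which is joined to the terminal N6. In `N#C[C:4]#[C:7]C#N` the carbons C4 and C7 share a triple bond, and each bears a cyano group. The product is `COC(=O)[C@:2]1(C)[N:9]=[N:6][C:7](C#N)=[C:4]1C#N`. C2-C4 forms and N6-C7 forms. The reacting atoms make a ring of five atoms at the transition state, with the ester carbonyl group s-trans to the C2-N9 double bond. C2 ends up with four different neighbours, a stereocentre.

Before any number, the forecast. The forecaster reasoned that the two cyano groups make the alkyne a strong acceptor, which should keep the barrier down. It reasoned that the ester group makes the diazo compound a poorer donor, and that this should push the barrier back up somewhat. The methyl group was expected to add a small cost at C2. For the reaction energy, the forecaster argued that pi bonds are traded for sigma bonds in a ring that stays partly conjugated, so that energy should be released.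

Now I need an energy, and a convention with it: barriers are counted from the separated molecules; unless something else is named they are given in electronic energy, in the gas phase, at ωB97M-V/def2-TZVP//B3LYP-D3(BJ)/def2-SVP. I commit to the bare value: the saddle point stands at a 10.2 kcal/mol barrier in electronic energy above the separated molecules at ωB97M-V/def2-TZVP//B3LYP-D3(BJ)/def2-SVP in the gas phase. On the height, the blind forecast of 11.0 kcal/mol for the barrier in electronic energy above the separated molecules at ωB97M-V/def2-TZVP//B3LYP-D3(BJ)/def2-SVP in the gas phase was 0.8 kcal/mol too high, which counts as a hit. The blind forecast of -48.0 kcal/mol for the reaction energy in electronic energy between the separate, relaxed molecules of the two sides at ωB97M-V/def2-TZVP//B3LYP-D3(BJ)/def2-SVP in the gas phase was 1.9 kcal/mol too high, which counts as a hit.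

Next, the kind of energy, one at a time. With zero-point energy I get a 10.8 kcal/mol barrier in electronic energy with zero-point energy above the separated molecules at ωB97M-V/def2-TZVP//B3LYP-D3(BJ)/def2-SVP in the gas phase. The enthalpy of activation is the enthalpy of the saddle point minus the enthalpy of the reactants. Here it is a 10.3 kcal/mol barrier in enthalpy above the separated molecules at ωB97M-V/def2-TZVP//B3LYP-D3(BJ)/def2-SVP in the gas phase. Then free energy: going from electronic energy to free energy (harmonic, 1 atm) at B3LYP-D3(BJ)/def2-SVP in the gas phase raises the barrier, counted from the separated molecules, by 12.0 kcal/mol. That leaves a 22.3 kcal/mol barrier in free energy (harmonic, 1 atm) above the separated molecules at ωB97M-V/def2-TZVP//B3LYP-D3(BJ)/def2-SVP in the gas phase. Treating the low modes after Grimme yields a 22.8 kcal/mol barrier in free energy (low modes after Grimme, 1 atm) above the separated molecules at ωB97M-V/def2-TZVP//B3LYP-D3(BJ)/def2-SVP in the gas phase. Changing the standard state as well, I arrive at a 20.9 kcal/mol barrier in free energy (low modes after Grimme, 1 M) above the separated molecules at ωB97M-V/def2-TZVP//B3LYP-D3(BJ)/def2-SVP in the gas phase.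

Last, the level of theory, on the same geometries: the barrier in electronic energy above the separated molecules in the gas phase, always with the saddle point and the minima on both sides as optimised at B3LYP-D3(BJ)/def2-SVP, comes to 8.2 kcal/mol at B3LYP-D3(BJ)/def2-SVP, 10.2 kcal/mol at M06-2X/6-311+G(d,p), 12.3 kcal/mol at M06-2X/def2-TZVP, 11.5 kcal/mol at ωB97X-D/6-311+G(d,p) and 10.2 kcal/mol at ωB97M-V/def2-TZVP.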